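What can be known before any calculation? Only what the drawing gives, so the drawing comes first. The dipole is `C/[N+:2]([CH2-:8])=[CH:9]/[C:6](C)=O`. N2 carries a methyl group and stands between two carbons: C8, a methylene end with the formal negative charge, and C9, which bears one hydrogen and an acetyl group, joined through C6. The alkene is `C=CC[CH:1]=[CH2:5]`. Its reacting double bond has C5 as a methylene end, and C1 carries the allyl group. Each molecule thus brings one substituted carbon and one methylene end.

Two bonds must form, and the ends can pair in two ways. The substituted carbons can become neighbours, as in `C/[N+:2]([CH2-:8])=[CH:9]/[C:6](C)=O.C=CC[CH:1]=[CH2:5]>>C=CC[C@H:1]1[C@@H:9]([C:6](C)=O)[N:2](C)[CH2:8][CH2:5]1`. Here C9-C1 forms and C8-C5 forms. They can also stay apart, as in `C/[N+:2]([CH2-:8])=[CH:9]/[C:6](C)=O.C=CC[CH:1]=[CH2:5]>>C=CC[C@H:1]1[CH2:8][N:2](C)[C@@H:9]([C:6](C)=O)[CH2:5]1`. Here C9-C5 forms and C8-C1 forms. On every path C1-C5 and N2-C9 each drop to a single bond. Either pairing closes a five-membered ring that contains one nitrogen, and the second double bond of the alkene stays as drawn.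

Each pairing also goes by two names, exo and endo: the allyl group points away from the dipole's middle atom in exo and to its side in endo. That makes four paths. The exo substituted carbons bonded path ends in `C=CC[C@@H]1CCN(C)[C@@H]1C(C)=O`, the exo substituted carbons apart path in `C=CC[C@@H]1C[C@H](C(C)=O)N(C)C1`, the endo substituted carbons bonded path in `C=CC[C@H]1CCN(C)[C@@H]1C(C)=O`, and the endo substituted carbons apart path in `C=CC[C@H]1C[C@H](C(C)=O)N(C)C1`.

The drawing can take us no further, and a sceptic needs the terms fixed before asking for numbers. By bond order is meant the Wiberg bond order in the IAO basis, by charge the IAO charge, at B3LYP-D3(BJ)/def2-SVP.

Three questions stay open. How far have the new bonds come at each transition state? How high is each barrier? Do the two new bonds of a path keep pace?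

Take the pairing of the substituted carbons. On average the two forming bonds stand at 30% of their change in bond order at the transition state of the exo substituted carbons bonded path, and on average the two forming bonds stand at 30% of their change in bond order at the transition state of the endo substituted carbons bonded path. What about the other pairing? On average the two forming bonds stand at 30% of their change in bond order at the transition state of the exo substituted carbons apart path, and on average the two forming bonds stand at 29% of their change in bond order at the transition state of the endo substituted carbons apart path. Where does that place these saddle points on their paths? The transition state is early in all four paths.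

What charge do the two alkene carbons bear at this point? The calculation shows C5 with a charge of -0.30 e at the transition state of the exo substituted carbons bonded path and C1 with a charge of -0.13 e. Turning to the other pairing, the optimised structure has C5 with a charge of -0.29 e at the transition state of the exo substituted carbons apart path and C1 with a charge of -0.15 e.

Now the energies, with their convention stated once. What follows is electronic energy at ωB97M-V/def2-TZVP on geometries from B3LYP-D3(BJ)/def2-SVP in the gas phase, with each barrier counted from the separated molecules, wherever nothing else is named.

How high, then, is each path from that common zero? In rising order of the barrier in electronic energy above the separated molecules at ωB97M-V/def2-TZVP//B3LYP-D3(BJ)/def2-SVP in the gas phase: the exo substituted carbons bonded path, 5.1 kcal/mol, and the endo substituted carbons bonded path, 5.3 kcal/mol, and the exo substituted carbons apart path, 5.3 kcal/mol, about the same; the endo substituted carbons apart path, 7.0 kcal/mol. Can the two pathways of the bonded pairing be told apart? The barrier in electronic energy above the separated molecules at ωB97M-V/def2-TZVP//B3LYP-D3(BJ)/def2-SVP in the gas phase of the exo substituted carbons bonded path and that of the endo substituted carbons bonded path lie 0.2 kcal/mol apart, which counts as about the same. Is a verdict possible on that gap? The exo substituted carbons bonded path and the endo substituted carbons bonded path lie too close to name a winner. And the two exo paths? The barrier in electronic energy above the separated molecules at ωB97M-V/def2-TZVP//B3LYP-D3(BJ)/def2-SVP in the gas phase of the exo substituted carbons bonded path and that of the exo substituted carbons apart path lie 0.2 kcal/mol apart, which counts as about the same. One comparison remains: the barrier in electronic energy above the separated molecules at ωB97M-V/def2-TZVP//B3LYP-D3(BJ)/def2-SVP in the gas phase of the exo substituted carbons bonded path lies 1.9 kcal/mol below that of the endo substituted carbons apart path. Over all four paths the calculation comes to a range of 1.9 kcal/mol between the lowest and the highest value of the barrier in electronic energy above the separated molecules at ωB97M-V/def2-TZVP//B3LYP-D3(BJ)/def2-SVP in the gas phase in the series.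

What sets the transition states apart? Ask about the two new bonds of each path. In rising order of the synchronicity at the transition state: the exo substituted carbons bonded path, 0.69; the endo substituted carbons bonded path, 0.75; the exo substituted carbons apart path, 0.81, and the endo substituted carbons apart path, 0.82, about the same. Which bond has come further on the exo path of the bonded pairing? Here the calculation is specific: at the transition state of the exo substituted carbons bonded path, C9-C1 is less advanced than C8-C5.

And the products, counted against the starting molecules? The bonded pairing has a reaction energy on the exo substituted carbons bonded path of -56.5 kcal/mol in electronic energy between the separate, relaxed molecules of the two sides at ωB97M-V/def2-TZVP//B3LYP-D3(BJ)/def2-SVP in the gas phase. Its endo companion has a reaction energy on the endo substituted carbons bonded path of -58.4 kcal/mol in electronic energy between the separate, relaxed molecules of the two sides at ωB97M-V/def2-TZVP//B3LYP-D3(BJ)/def2-SVP in the gas phase. The other pairing has a reaction energy on the exo substituted carbons apart path of -56.7 kcal/mol in electronic energy between the separate, relaxed molecules of the two sides at ωB97M-V/def2-TZVP//B3LYP-D3(BJ)/def2-SVP in the gas phase. Its endo companion has a reaction energy on the endo substituted carbons apart path of -57.7 kcal/mol in electronic energy between the separate, relaxed molecules of the two sides at ωB97M-V/def2-TZVP//B3LYP-D3(BJ)/def2-SVP in the gas phase.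

One check remains for a sceptic: what do the barriers look like with the method that supplied the geometries? The calculation has a 0.2 kcal/mol barrier in electronic energy above the separated molecules at B3LYP-D3(BJ)/def2-SVP in the gas phase on the exo substituted carbons bonded path. Beside it stands a 0.8 kcal/mol barrier in electronic energy above the separated molecules at B3LYP-D3(BJ)/def2-SVP in the gas phase on the endo substituted carbons bonded path. Next comes a 1.2 kcal/mol barrier in electronic energy above the separated molecules at B3LYP-D3(BJ)/def2-SVP in the gas phase on the exo substituted carbons apart path. Then there is a 2.9 kcal/mol barrier in electronic energy above the separated molecules at B3LYP-D3(BJ)/def2-SVP in the gas phase on the endo substituted carbons apart path.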